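`C[C:8](/[CH:3]=[C:4](/c1ccccc1)[CH:9]=[CH2:5])=[C:6]=O`

With C6-C5 to be made and the double bonds C6-C8, C3-C4 and C9-C5 to be reduced to single bonds, what happens in `C[C:8](/[CH:3]=[C:4](/c1ccccc1)[CH:9]=[CH2:5])=[C:6]=O>>C[C:8]1=[CH:3][C:4](c2ccccc2)=[CH:9][CH2:5][C:6]1=O`?

The step drawn here, read from left to right, is a six-electron ring closure of a dienylketene to a cyclohexa-2,4-dienone.

The reactant is an open chain. C6 is the central carbon of the ketene unit, doubly bonded to C8 and to oxygen. C8 carries a methyl group and is singly bonded to C3. C3 bears one hydrogen and is doubly bonded to C4, which carries a phenyl group and is singly bonded to C9. C9 bears one hydrogen and is doubly bonded to C5, a methylene end.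

The product is a six-membered ring built from those six carbons. C6-C5 is the new bond, and it closes the ring. C6-C8 drops to a single bond. C3-C4 drops to a single bond, and C9-C5 drops to a single bond. C8-C3 rises to a double bond, and C4-C9 rises to a double bond. In the product, C6 is a ketone carbon standing between C5 and C8, and C5 is a ring methylene standing between C9 and C6.

The comparison is of electronic energies in the gas phase; one set of geometries, optimised at B3LYP-D3(BJ)/def2-SVP, serves both levels; each reaction energy is taken between the minima at the two ends of the path. This step's reaction energy reads -31.8 kcal/mol at M06-2X/def2-TZVP and -33.8 kcal/mol at ωB97M-V/def2-TZVP; the shift is -2.0 kcal/mol. For this class (67 counted steps), the same change of level shifts the reaction energy by -2.0 kcal/mol in the median, by -2.4 kcal/mol to -1.8 kcal/mol in eight of ten; this step is among those counted and lies inside that span. For a further step of this class, the estimate of the reaction energy at ωB97M-V/def2-TZVP is the value at M06-2X/def2-TZVP less 2.0 kcal/mol, give or take 0.4 kcal/mol, that span's farthest reach from its median; that margin is on the change of level alone. Worked on this step, -31.8 kcal/mol less 2.0 kcal/mol makes -33.8 kcal/mol: the value at ωB97M-V/def2-TZVP, to the tenth.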